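A: Start with the drawn structures: `C(c1ccc(cc1)N/C(=N\C[C:2]([O-:6])=O)NCC1CCCCC1)#N.[CH3:3][Br:4]>>c1cc(N/C(=N\C[C:2]([O:6][CH3:3])=O)NCC2CCCCC2)ccc1C#N.[Br-:4]`. On the substrate, O6 carries the negative charge of the carboxylate group. C2 bears O6 and a second, doubly bonded oxygen, and C2 is joined to a methylene group on nitrogen. The cyano group and the cyclohexane ring belong to the substrate too, and neither is bonded to C2 or O6. On the bromomethane, C3 bears three hydrogens and Br4.

B: Which bonds must change?

A: O6-C3 forms and C3-Br4 breaks. In the product O6 is bonded to C3, and Br4 stands alone as bromide.

B: Give it a name.

A: As drawn, the step is an SN2 attack on an alkyl halide by a carboxylate.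

B: What is open, then? How long are the two reacting bonds at the transition state, how far has each changed, and how high does the barrier lie?

A: Take the lengths. The bromomethane has C3-Br4 measuring 1.96 Å in the path's first minimum. The two reacting bonds show lengths of 2.02 Å for O6-C3 and 2.40 Å for C3-Br4 at the transition state. The methyl ester has O6-C3 at 1.45 Å at the product end of the path.

B: And how far has each bond changed?

A: Define the measure: GFN2-xTB gave the Wiberg bond orders and the charges. The two reacting bonds carry O6-C3 with a bond order of 0.31 in the transition structure and C3-Br4 with a bond order of 0.59.

B: What about C2-O6, the bond from the carboxylate carbon to the attacking oxygen?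

A: The same structure has C2-O6 with a bond order of 1.44.

B: Which partner gives electrons?

A: The substrate has given up charge at the saddle point, and the bromomethane has taken up charge at the saddle point.

B: How high is the barrier?

A: For energies, barriers count from the complex of both partners, in gas-phase electronic energy, where nothing else is named. A neural network potential named OrbMol v2 provided both geometries and energies. The step faces a 16.3 kcal/mol barrier. One starting conformer lies behind the barrier. The potential imitates ωB97M-V/def2-TZVPD.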